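Read from the structures as drawn, the case has two partners. The nitrile oxide `N#C[C:5]#[N+:6][O-:3]` carries a cyano group on C5. C5 is triply bonded to N6, which bears a formal positive charge and is bonded to O3, which bears a formal negative charge. The alkene `CO/[CH:9]=[CH:4]/C#N` has its double bond between C9 and C4, with a methoxy group on C9, a cyano group on C4 and one hydrogen on each of these carbons. C5 and O3 are the two atoms of the nitrile oxide that take up new bonds, and C9 and C4 are the two carbons that receive them. Two pairings exist, and each closes a five-membered ring of O3, N6, C5, C9 and C4.

One path, written `N#C[C:5]#[N+:6][O-:3].CO/[CH:9]=[CH:4]/C#N>>CO[C@@H:9]1[C:5](C#N)=[N:6][O:3][C@H:4]1C#N`, goes by the name cyano-bearing carbon at oxygen: C5-C9 forms and O3-C4 forms. The other path, written `N#C[C:5]#[N+:6][O-:3].CO/[CH:9]=[CH:4]/C#N>>CO[C@H:9]1[O:3][N:6]=[C:5](C#N)[C@@H:4]1C#N`, goes by the name cyano-bearing carbon at carbon: C5-C4 forms and O3-C9 forms. In its product C9 holds two oxygens, the methoxy oxygen and O3. In both products C5-N6 is drawn as a double bond, and C9-C4 drops to a single bond.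

From these structures one would expect the two pairings to differ. The forecaster reasoned that the cyano group on C5 would make C5 strongly electrophilic and the nitrile oxide electron-poor. It reasoned that donation from the methoxy oxygen would make C4 the nucleophilic end of the alkene. C9 was thought to carry the positive character in any polarized transition state. The forecaster argued that joining C4 to C5 would match this charge pattern and that the methoxy oxygen would stabilize the positive charge at C9. In the rival pairing both contacts would be mismatched, and placing O3 next to the cyano-bearing carbon would bring no compensating stabilization. The forecaster expected that the cyano-bearing carbon at carbon path would have the lower barrier, and it guessed a definite size for the gap between the two barriers.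

What follows is electronic energy at ωB97M-V/def2-TZVP on geometries from B3LYP-D3(BJ)/def2-SVP in the gas phase wherever nothing else is named, with each barrier counted from the separated molecules. The blind forecast that the cyano-bearing carbon at carbon path would have the lower barrier holds: the barrier in electronic energy above the separated molecules at ωB97M-V/def2-TZVP//B3LYP-D3(BJ)/def2-SVP in the gas phase on the cyano-bearing carbon at carbon path, 14.0 kcal/mol, is lower than that on the cyano-bearing carbon at oxygen path, 20.0 kcal/mol. On the size of the separation, the blind forecast of 3.0 kcal/mol for the gap by which the cyano-bearing carbon at carbon path would lie below the other, both barriers taken in electronic energy above the separated molecules at ωB97M-V/def2-TZVP//B3LYP-D3(BJ)/def2-SVP in the gas phase, came out 3.0 kcal/mol too small.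

Each path can now be followed to its saddle point, where the reacting atoms form a ring of five atoms on both paths. Bond orders are Wiberg bond orders in the IAO basis, at B3LYP-D3(BJ)/def2-SVP. In the calculation, C5-C9 has made 38% of its change in bond order at the transition state of the cyano-bearing carbon at oxygen path, and O3-C4 has made 26% of its change in bond order. The two forming bonds have made 32% of their change in bond order on average, and the same structure has a synchronicity of 0.80 at the transition state of the cyano-bearing carbon at oxygen path. Next comes the other path: C5-C4 has made 30% of its change in bond order at the transition state of the cyano-bearing carbon at carbon path, and O3-C9 has made 19% of its change in bond order. The two forming bonds have made 25% of their change in bond order on average, and this structure has a synchronicity of 0.79 at the transition state of the cyano-bearing carbon at carbon path.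

Now the two barriers side by side. The barrier in electronic energy above the separated molecules at ωB97M-V/def2-TZVP//B3LYP-D3(BJ)/def2-SVP in the gas phase of the cyano-bearing carbon at oxygen path lies 6.0 kcal/mol above that of the cyano-bearing carbon at carbon path. The cyano-bearing carbon at carbon path is favoured over the cyano-bearing carbon at oxygen path, of the paths computed.

How far have the forming bonds come at the two saddle points? The mean share of their change in bond order that the two forming bonds have made at the transition state of the cyano-bearing carbon at carbon path, 25%, is smaller than that at the transition state of the cyano-bearing carbon at oxygen path, 32%. The transition state is early in both paths. And the balance between the two forming bonds? The synchronicity at the transition state of the cyano-bearing carbon at carbon path, 0.79, and that at the transition state of the cyano-bearing carbon at oxygen path, 0.80, are about the same.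

Beyond the saddle points stand the two products, `CO[C@@H]1C(C#N)=NO[C@H]1C#N` and `CO[C@H]1ON=C(C#N)[C@@H]1C#N`. The reaction energy in electronic energy between the separate, relaxed molecules of the two sides at ωB97M-V/def2-TZVP//B3LYP-D3(BJ)/def2-SVP in the gas phase on the cyano-bearing carbon at oxygen path, -37.2 kcal/mol, is higher than that on the cyano-bearing carbon at carbon path, -45.9 kcal/mol.

A second pair of barrier values stands beside the first: the barrier in electronic energy above the separated molecules at B3LYP-D3(BJ)/def2-SVP in the gas phase on the cyano-bearing carbon at oxygen path, 16.3 kcal/mol, is higher than that on the cyano-bearing carbon at carbon path, 10.9 kcal/mol.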